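What does the barrier of `CN(C)[CH2:1][CH:6]=O>>CN(C)[CH:1]=[C:6]=O.[H][H]` come to, and what margin do I keep on a further step of this sort? The bond to make is H1-H6, and the bonds to break are C1-H1 and C6-H6. In this step a hydrogen-hydrogen bond forms, two carbon-hydrogen bonds break and a carbon-carbon single bond becomes a double bond; the steps of its class, steps that start from one molecule, taken from two public data sets and computed anew, all share this pattern of bonds between the same elements. In the steps of one class the same bonds change and the same ones share an atom; the members have at most 9 non-hydrogen atoms.

Let us read the drawing from the left. The reactant is an open-chain aldehyde, and its chain runs from the nitrogen through C1 to C6 and ends at the oxygen. C6 is the carbonyl carbon: it bears the oxygen, H6 and C1. C1 stands next to it and bears H1, a second hydrogen and the nitrogen of a dimethylamino group. That nitrogen carries two methyl groups. The drawing shows no formal charge on any atom, on either side of the arrow. One molecule goes in and two come out. At the saddle point the reacting atoms H1, C1, C6 and H6 form a ring of four atoms. One product is dihydrogen, made of H1 and H6. The other is a ketene, and what is new in it is that C1-C6 rises to a double bond. C6 now bears the oxygen and C1 alone, while C1 bears the nitrogen, its second hydrogen and C6.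

Both barriers count from the minimum at the reactant end of the path, at B3LYP-D3(BJ)/def2-SVP in the gas phase, with geometries and harmonic frequencies of that level; in this class one molecule passes through the saddle point. No vibration is ever at rest; what all of them keep at absolute zero is the zero-point energy, and its change enters the barrier. This step's barrier: 78.9 kcal/mol in electronic energy, 73.3 kcal/mol with zero-point energy; the correction is -5.6 kcal/mol. 87 of this class's steps give a median correction of -6.7 kcal/mol; their middle four fifths span -7.6 kcal/mol to -5.9 kcal/mol; the step told here lies over that range. An estimate for a further step of the class: its electronic barrier with 6.7 kcal/mol taken off, give or take 0.9 kcal/mol; at least four counted steps in five bear that out. What the median correction gives here, 72.2 kcal/mol, misses the computed 73.3 kcal/mol by 1.1 kcal/mol: outside the margin.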